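`FC(F)(F)[C:7]1=[CH:6][C@@H:5](C2CC2)[O:8]1>>FC(F)(F)[C:7](/[CH:6]=[CH:5]/C1CC1)=[O:8]`

`CC(C)O[C@H:5]1[CH:6]=[C:7](C(F)(F)F)[O:8]1>>CC(C)O/[CH:5]=[CH:6]/[C:7](C(F)(F)F)=[O:8]`

The pair shown is made of two reactions of a single class: each time, from left to right as drawn, a four-electron ring opening of a 2H-oxete.

One swap between the two structures: the group on C5 is a cyclopropyl ring in the cyclopropyl member and an isopropoxy group, bound through its oxygen, in the isopropoxy member. Left-hand side, in both: a four-membered ring of C5, C6, C7 and O8, with a double bond between C6 and C7, a trifluoromethyl group on C7, and O8 bridging C7 and C5. Right-hand side, in both: an open chain with a carbonyl at C7, then C6, then C5 carrying the swapped group, and C7 and that group drawn trans across the C6-C5 double bond. Bond bookkeeping, one list for both members. O8-C5 breaks, and no new pair of atoms gets bonded; the ring is gone. O8-C7 rises to a double bond. C7-C6 drops to a single bond. C6-C5 rises to a double bond. Where the swapped group sits: on C5 itself, on both sides. That is an atom whose bonds change, at one end of the broken O8-C5 bond on the left and at one end of the C6-C5 double bond on the right.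

A reaction energy is, for both members, the difference between the reactant and the product, each at its lowest located minimum, left-hand side subtracted from right-hand side; the same structures, those optimised in the gas phase, are used in both media; lower means more negative or less positive, and a lower member is named only where the two differ by more than 1.0 kcal/mol; only the medium changes; the reaction energies stay electronic and at B3LYP-D3(BJ)/def2-SVP.

The cyclopropyl member has a reaction energy of -30.8 kcal/mol in the gas phase, the isopropoxy member one of -31.8 kcal/mol; with a difference of 1.0 kcal/mol no lower member is named.

Taken in a conductor-like polarizable continuum model of toluene, the reaction energy is -31.5 kcal/mol in the cyclopropyl member's case and -33.0 kcal/mol in the isopropoxy member's; the isopropoxy member's reaction energy is the lower of the two, by 1.5 kcal/mol.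

The difference, the isopropoxy member's reaction energy less the cyclopropyl member's, is what a formal exchange would cost or give: the isopropoxy member's reaction forwards together with the cyclopropyl member's backwards.

Between the gas phase and the conductor-like model of toluene the shifts in reaction energy are -0.7 kcal/mol for the cyclopropyl member, -1.2 kcal/mol for the isopropoxy member; with its sign, the difference is -1.0 kcal/mol before and -1.5 kcal/mol after the change, 0.5 kcal/mol apart.

In this class, where 368 pairs of 264 reactions are counted, this change of medium shifts a reaction energy by 0.5 kcal/mol and the difference within a pair by 0.3 kcal/mol, median sizes; in eight pairs out of ten the difference changes by at most 0.6 kcal/mol; for the 303 pairs that can be ranked in the gas phase, the ranking in the conductor-like model of toluene is the same in 295, reversed in none and too close to call in 8; the pairs counted for the class include this pair.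

If a pair is a new one of this class, no correction is applied: the difference in the gas phase is taken over in the conductor-like model of toluene, and eight times out of ten that misses by 0.6 kcal/mol or less; the ranking is kept in 295 of 303 ranked pairs; a difference changes by 0.3 kcal/mol in the median, a reaction energy on its own shifts by 0.5 kcal/mol: more, though not twice as much; whether the continuum model is right in itself, these counts do not say.

Carried over unchanged, this pair's difference would be off by 0.5 kcal/mol, within the 0.6 kcal/mol allowed; the call is too close in the gas phase; in the conductor-like model of toluene the lower reaction energy belongs to the isopropoxy member.

How often such an estimate holds was counted on some computed cases of the class; for further cases it may hold less often.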